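How far does the barrier of this step, `CC(C)[C:6]#[N+:5][O-:4].C/[CH:3]=[N:9]/C>>CC(C)[C:6]1=[N:5][O:4][C@H:3](C)[N:9]1C`, depend on the level of theory?

Begin with the bonds to be made. C6-N9 joins C6, the carbon bearing the isopropyl group, to N9, the imine nitrogen bearing a methyl group. O4-C3 joins the oxygen O4 to the imine carbon C3, which also bears a methyl group. In the same step N9-C3 drops to a single bond, and C6-N5, drawn triple on the left, stands double on the right. The step drawn here, read from left to right, is a 1,3-dipolar cycloaddition of a nitrile oxide to an imine. At the saddle point the reacting atoms form a ring of five atoms.

The saddle point and the minima on both sides were optimised at B3LYP-D3(BJ)/def2-SVP, and every other level here is a single point on those structures. Two questions stay open. How high is the saddle point at each level? And how far does each value stand from that of the geometry's own level? Unless something else is named, barriers are counted from the separated molecules and given in electronic energy, in the gas phase, at B3LYP-D3(BJ)/def2-SVP.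

Take the shifts first. Two of the levels keep the functional of the geometry's level and take another basis set. For the first of them, in electronic energy in the gas phase, the change from B3LYP-D3(BJ)/def2-SVP to B3LYP-D3(BJ)/6-31G(d)//B3LYP-D3(BJ)/def2-SVP moves the barrier, counted from the separated molecules, by 0.6 kcal/mol: the two values count as about the same. For the second, in electronic energy in the gas phase, the change from B3LYP-D3(BJ)/def2-SVP to B3LYP-D3(BJ)/def2-TZVP//B3LYP-D3(BJ)/def2-SVP raises the barrier, counted from the separated molecules, by 3.3 kcal/mol. Two further levels take a different functional and different basis sets. With the first of this pair, in electronic energy in the gas phase, the change from B3LYP-D3(BJ)/def2-SVP to M06-2X/6-311+G(d,p)//B3LYP-D3(BJ)/def2-SVP raises the barrier, counted from the separated molecules, by 4.3 kcal/mol. With the second, in electronic energy in the gas phase, the change from B3LYP-D3(BJ)/def2-SVP to M06-2X/def2-TZVP//B3LYP-D3(BJ)/def2-SVP raises the barrier, counted from the separated molecules, by 6.5 kcal/mol. One level remains, which keeps the basis set of the geometry's level and takes a different functional. There, in electronic energy in the gas phase, the change from B3LYP-D3(BJ)/def2-SVP to ωB97X-D/def2-SVP//B3LYP-D3(BJ)/def2-SVP raises the barrier, counted from the separated molecules, by 3.0 kcal/mol.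

Now the barriers themselves, in the same order, with the geometry's own level at the head. The step has a barrier of 6.0 kcal/mol above the separated molecules, in electronic energy at B3LYP-D3(BJ)/def2-SVP in the gas phase. Next stands a barrier of 5.4 kcal/mol above the separated molecules, in electronic energy at B3LYP-D3(BJ)/6-31G(d)//B3LYP-D3(BJ)/def2-SVP in the gas phase. Then comes a barrier of 9.3 kcal/mol above the separated molecules, in electronic energy at B3LYP-D3(BJ)/def2-TZVP//B3LYP-D3(BJ)/def2-SVP in the gas phase. The calculation continues with a barrier of 10.3 kcal/mol above the separated molecules, in electronic energy at M06-2X/6-311+G(d,p)//B3LYP-D3(BJ)/def2-SVP in the gas phase. Beside it stands a barrier of 12.5 kcal/mol above the separated molecules, in electronic energy at M06-2X/def2-TZVP//B3LYP-D3(BJ)/def2-SVP in the gas phase. The remaining value is a barrier of 9.0 kcal/mol above the separated molecules, in electronic energy at ωB97X-D/def2-SVP//B3LYP-D3(BJ)/def2-SVP in the gas phase.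

What of the far end of the path, the finished ring against the two starting molecules? Again in the same order, the step has a -41.3 kcal/mol reaction energy between the separate, relaxed molecules of the two sides, in electronic energy at B3LYP-D3(BJ)/def2-SVP in the gas phase. Next stands a -42.4 kcal/mol reaction energy between the separate, relaxed molecules of the two sides, in electronic energy at B3LYP-D3(BJ)/6-31G(d)//B3LYP-D3(BJ)/def2-SVP in the gas phase. Then comes a -35.5 kcal/mol reaction energy between the separate, relaxed molecules of the two sides, in electronic energy at B3LYP-D3(BJ)/def2-TZVP//B3LYP-D3(BJ)/def2-SVP in the gas phase. The calculation continues with a -45.2 kcal/mol reaction energy between the separate, relaxed molecules of the two sides, in electronic energy at M06-2X/6-311+G(d,p)//B3LYP-D3(BJ)/def2-SVP in the gas phase. Beside it stands a -43.3 kcal/mol reaction energy between the separate, relaxed molecules of the two sides, in electronic energy at M06-2X/def2-TZVP//B3LYP-D3(BJ)/def2-SVP in the gas phase. The remaining value is a -47.7 kcal/mol reaction energy between the separate, relaxed molecules of the two sides, in electronic energy at ωB97X-D/def2-SVP//B3LYP-D3(BJ)/def2-SVP in the gas phase.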